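In `C=[C:7]=[C:1](C)C[NH:9][C:4](C)=O>>C=[C:7]([C:4](C)=O)[C:1]1(C)C[NH:9]1`, the groups at the reacting atoms can be read off the drawing: a methyl group and a methylene link sit on C1, and an acetyl group sits on N9. The class of this step gathers steps that start from one molecule, drawn from two public data sets and recomputed alike, in each of which, as here, a carbon-carbon bond forms, a carbon-nitrogen bond forms, a carbon-nitrogen bond breaks and a carbon-carbon double bond becomes a single bond. For the class it counts which bonds change and which of them share an atom, nothing else in the molecule; no member has more than 10 non-hydrogen atoms.

The reactant is an open-chain allene that carries an amide. C7 is the central allene carbon, double-bonded to C1 and to a terminal methylene. C1 is the substituted end of the allene, and the methylene link runs from it to N9, which also bears one hydrogen. C4 is the carbonyl carbon of the acetyl group, bonded to N9, to the carbonyl oxygen and to a methyl group. In the step the acetyl group passes from nitrogen to carbon: N9-C4 breaks and C4-C7 forms. N9-C1 forms in the same step, and C1-C7 drops to a single bond. At the saddle point the reacting atoms C1, C7, C4 and N9 form a ring of four atoms. The product is an unsaturated ketone with a new aziridine ring of three atoms, made up of C1, N9 and the methylene link. C7 now bears the acetyl group.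

On geometries from B3LYP-D3(BJ)/def2-SVP throughout: electronic energies in the gas phase, with barriers from the minimum at the reactant end of the path. The barrier of this step: 76.2 kcal/mol at M06-2X/def2-TZVP; 73.5 kcal/mol at ωB97M-V/def2-TZVP; the move, -2.7 kcal/mol. Among the 182 steps of its class computed alike the median move is -1.1 kcal/mol; between -2.2 kcal/mol and -0.2 kcal/mol lie eight of ten: this step lies under the lower end of that span. What carries over to a next step computed alike is the barrier at M06-2X/def2-TZVP plus the class's median, with an allowance of 1.1 kcal/mol, as an estimate of the barrier at ωB97M-V/def2-TZVP: in the class itself that held for eight of ten or more of the steps. If nothing is added, this step's barrier at M06-2X/def2-TZVP is 2.7 kcal/mol off the one at ωB97M-V/def2-TZVP; the class's median added gives a sum of 75.1 kcal/mol, 1.6 kcal/mol away: outside the allowance. This step is itself among the 182 steps counted.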